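Which bond closes the ring in the step `C[C:3]#[N+:7][N-:2]/[C:5](C)=[N:1]/c1cccc(C#N)c1>>C[c:3]1[n:7][n:2][c:5](C)[n:1]1-c1cccc(C#N)c1`, and what stands at its two ends? C3 carries a methyl group, and N1 carries a phenyl ring with a cyano group meta to the point of attachment; next to N1 stands C5, which bears the second methyl group. As drawn, from left to right, this step is a ring closure of an N-imidoyl nitrile imine to a 4H-1,2,4-triazole.

On the left stands one open-chain molecule, neutral overall, with two formal charges: C3 is triple-bonded to N7, N7 bears the formal plus charge and is bonded to N2, N2 bears the formal minus charge and is bonded to C5, and C5 is double-bonded to N1. C3 and N1 are the two ends of this unbranched run of five atoms, and on this side they share no bond. On the right stands a neutral five-membered ring of three nitrogens and two carbons, with no formal charge anywhere in the molecule. There is one molecule on each side, with the same atoms, so the two are isomers. The new bond is C3-N1, which joins the two ends of the chain. In the ring, N1 stands between C3 and C5, and N7 and N2 are neighbours. No bond between neighbouring atoms of the chain is gone. Drawn with alternating single and double bonds, the ring has these changes of bond type: C3-N7 drops from a triple bond to a double bond, N2-C5 rises to a double bond, and C5-N1 drops to a single bond.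

Each reaction energy is taken between the reactant and the product, each at its lowest located minimum; both levels are run on one set of geometries, from B3LYP-D3(BJ)/def2-SVP; electronic energies in the gas phase are used throughout. This step's reaction energy is -48.4 kcal/mol at B3LYP-D3(BJ)/def2-SVP and -47.2 kcal/mol at B3LYP-D3(BJ)/def2-TZVP; that is a shift of +1.2 kcal/mol. Over 33 counted steps of this class, shifts run from +1.0 kcal/mol to +2.2 kcal/mol in eight cases of ten, with a median of +1.2 kcal/mol; among those counted, this step lies inside that span. With a further step of this class in hand, add 1.2 kcal/mol to the value at B3LYP-D3(BJ)/def2-SVP, and the result estimates its reaction energy at B3LYP-D3(BJ)/def2-TZVP, allowing 1.0 kcal/mol, that span's farthest reach from its median; such a margin covers the move from one level to the other and says nothing of the error left at the second. Worked on this step, -48.4 kcal/mol plus 1.2 kcal/mol makes -47.2 kcal/mol: the value at B3LYP-D3(BJ)/def2-TZVP, to the tenth. On the same geometries the more reliable ωB97M-V/def2-TZVP gives this step a reaction energy of -55.4 kcal/mol.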